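`CC[C:3](=[O:8])[CH-:1][N+:4]#[C:7]C1CC1`

A: Start with the drawn structures. C3 carries an ethyl group and a double bond to O8, and it is bonded to C1, a carbon with one hydrogen and a negative formal charge. C1 is bonded to N4, which has a positive formal charge and a triple bond to C7. C7 carries the cyclopropyl ring.

B: And the product side?

A: Written out, the step is `CC[C:3](=[O:8])[CH-:1][N+:4]#[C:7]C1CC1>>CC[c:3]1[o:8][c:7](C2CC2)[n:4][cH:1]1`.

B: The new bond is C7-O8, and it closes a ring of five atoms: O8, C3, C1, N4 and C7.

A: In that ring C3-O8 drops to a single bond, N4-C7 drops to a double bond and C1-C3 rises to a double bond.

A: As drawn, from left to right, this step is a ring closure of a C-acyl nitrile ylide to an oxazole.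

B: What is open, then? How high is the saddle point above the reactant, what energy separates the reactant from the closed ring, and how far does each number differ from level to level?

A: The saddle point and the minima on both sides were optimised at B3LYP-D3(BJ)/def2-SVP, and every other level here is a single point on those geometries. The level is B3LYP-D3(BJ)/def2-SVP in the gas phase, the energies are given in electronic energy and a barrier is counted from the reactant at its lowest located minimum, unless something else is named.

B: Then the barriers, please. What does each level give?

A: Keeping the structures of the saddle point and of the minima on both sides as B3LYP-D3(BJ)/def2-SVP gave them, the barrier in electronic energy above the reactant at its lowest located minimum in the gas phase is 2.8 kcal/mol at B3LYP-D3(BJ)/def2-SVP, 2.7 kcal/mol at B3LYP/def2-SVP, 2.3 kcal/mol at M06-2X/6-311+G(d,p), 2.4 kcal/mol at M06-2X/def2-TZVP, 1.9 kcal/mol at ωB97X-D/6-311+G(d,p) and 2.2 kcal/mol at ωB97X-D/def2-TZVP.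

B: Now the reaction energies, beginning with the level of the geometries.

A: The step comes out with a -38.1 kcal/mol reaction energy in electronic energy between the reactant and the product, each at its lowest located minimum at B3LYP-D3(BJ)/def2-SVP in the gas phase. Next comes a -38.4 kcal/mol reaction energy in electronic energy between the reactant and the product, each at its lowest located minimum at B3LYP/def2-SVP//B3LYP-D3(BJ)/def2-SVP in the gas phase. The single points then give a -44.8 kcal/mol reaction energy in electronic energy between the reactant and the product, each at its lowest located minimum at M06-2X/6-311+G(d,p)//B3LYP-D3(BJ)/def2-SVP in the gas phase. After that stands a -45.3 kcal/mol reaction energy in electronic energy between the reactant and the product, each at its lowest located minimum at M06-2X/def2-TZVP//B3LYP-D3(BJ)/def2-SVP in the gas phase. The next entry is a -43.5 kcal/mol reaction energy in electronic energy between the reactant and the product, each at its lowest located minimum at ωB97X-D/6-311+G(d,p)//B3LYP-D3(BJ)/def2-SVP in the gas phase. The calculation closes the series with a -44.1 kcal/mol reaction energy in electronic energy between the reactant and the product, each at its lowest located minimum at ωB97X-D/def2-TZVP//B3LYP-D3(BJ)/def2-SVP in the gas phase.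

B: Back to the barrier. What is the shift from the level of the geometries to B3LYP/def2-SVP?

A: From B3LYP-D3(BJ)/def2-SVP to B3LYP/def2-SVP//B3LYP-D3(BJ)/def2-SVP the barrier, counted from the reactant at its lowest located minimum, moves by 0.1 kcal/mol: the two values count as about the same; both barriers are in electronic energy in the gas phase.

B: What of M06-2X/6-311+G(d,p) and M06-2X/def2-TZVP?

A: From B3LYP-D3(BJ)/def2-SVP to M06-2X/6-311+G(d,p)//B3LYP-D3(BJ)/def2-SVP the barrier, counted from the reactant at its lowest located minimum, moves by 0.5 kcal/mol: the two values count as about the same; both barriers are in electronic energy in the gas phase. From B3LYP-D3(BJ)/def2-SVP to M06-2X/def2-TZVP//B3LYP-D3(BJ)/def2-SVP the barrier, counted from the reactant at its lowest located minimum, moves by 0.4 kcal/mol: the two values count as about the same; both barriers are in electronic energy in the gas phase.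

B: And ωB97X-D/6-311+G(d,p) and ωB97X-D/def2-TZVP?

A: From B3LYP-D3(BJ)/def2-SVP to ωB97X-D/6-311+G(d,p)//B3LYP-D3(BJ)/def2-SVP the barrier, counted from the reactant at its lowest located minimum, moves by 0.9 kcal/mol: the two values count as about the same; both barriers are in electronic energy in the gas phase. From B3LYP-D3(BJ)/def2-SVP to ωB97X-D/def2-TZVP//B3LYP-D3(BJ)/def2-SVP the barrier, counted from the reactant at its lowest located minimum, moves by 0.6 kcal/mol: the two values count as about the same; both barriers are in electronic energy in the gas phase.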